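`[O:4]=[CH2:2].C=C[CH:1](C)[NH2:8]`

The bonds that change in this case lie within a ring of six reacting atoms: C1, H1, C2, O4, H8 and N8. Two molecules supply them. The aldehyde `[O:4]=[CH2:2]` brings C2 and O4, joined by a double bond as drawn. The allylic amine `C=C[CH:1](C)[NH2:8]` brings C1, which carries H1, a methyl group and a vinyl group, and N8, which carries H8. The products are the alcohol `[OH:4][CH3:2]` and the imine `[H]/[N:8]=[C:1](\C)C=C`.

Reading the two sides against each other gives the list of changes. C2-H1 forms and O4-H8 forms, so both hydrogens end on the former aldehyde. H1-C1 breaks and H8-N8 breaks. C1-N8 rises to a double bond, while C2-O4 drops to a single bond. The vinyl and methyl groups on C1 are drawn alike on both sides.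

The structures leave several matters open. Where on the path does the transition state lie? Do the two hydrogens travel together, or one after the other? How high is the barrier?

Two conventions are needed to follow the path. On the descriptors, the charges are IAO charges and the bond orders are of Wiberg's kind, in the IAO basis. On the energies, what follows is electronic energy at B3LYP-D3(BJ)/def2-SVP in the gas phase wherever nothing else is named, with each barrier counted from the complex of the two partners.

The reactant end is the place to inspect the two contacts across the ring, from H1 to C2 and from H8 to O4, beside the two bonds that still hold these hydrogens to the amine. In the calculation, 1% into the stretch of the path in which the bonds change, the electronic energy at B3LYP-D3(BJ)/def2-SVP in the gas phase stands at 5.5 kcal/mol above the complex of the two partners; C2-H1 is 1.84 Å long (bond order 0.08), O4-H8 is 2.08 Å long (0.02), H1-C1 is 1.13 Å long (0.83), H8-N8 is 1.02 Å long (0.90).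

The next thing to look for is the top of the profile. Here the transition state comes at 61% of the stretch of the path in which the bonds change, and judged by how far the bond changes have come, the transition state is central. The same four bonds can be compared at that point. For the hydrogen on carbon, at the transition state, H1-C1 and C2-H1 are about equally far along. For the hydrogen on nitrogen, at the transition state, H8-N8 and O4-H8 are about equally far along. Between the two transfers, at the transition state, C2-H1 is further along than O4-H8.

The question of sequence along the whole path concerns the two new bonds to the aldehyde. The computed bond orders show that along the path O4-H8 lags behind C2-H1. In terms of position, C2-H1 reaches half of its change at 56% of the stretch of the path in which the bonds change, whereas O4-H8 reaches half of its change at 71% of that stretch. As to the form of the profile, the path runs in one stage.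

Beyond the transition state the interest turns to H8, placed between N8 and O4, and to what remains between H1 and C1. On the product side, 77% into the stretch of the path in which the bonds change, the electronic energy at B3LYP-D3(BJ)/def2-SVP in the gas phase stands at 14.3 kcal/mol above the complex of the two partners; C2-H1 is 1.14 Å long (bond order 0.82), O4-H8 is 1.15 Å long (0.53), H1-C1 is 1.73 Å long (0.12), H8-N8 is 1.32 Å long (0.37).

There remains the height of the profile. The path's own top corresponds to a barrier of 22.0 kcal/mol in electronic energy above the complex of the two partners at B3LYP-D3(BJ)/def2-SVP in the gas phase. A single-point evaluation on the same geometries yields a barrier of 31.0 kcal/mol in electronic energy above the complex of the two partners at ωB97M-V/def2-TZVP//B3LYP-D3(BJ)/def2-SVP in the gas phase.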